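The bonds that have to be made in `Cl/[CH:8]=[CH:1]/[CH:4]=[CH2:6].C1CC1[CH:7]=[O:3]>>Cl[C@H:8]1[CH:1]=[CH:4][CH2:6][O:3][C@H:7]1C1CC1` are C8-C7 and C6-O3, and the bonds that change their order without breaking are C8-C1, C4-C6, C7-O3 and C1-C4. As drawn, from left to right, this step is a hetero-Diels-Alder reaction of a diene with a heterodienophile.

The diene is `[CH2:6]=[CH:4]/[CH:1]=[CH:8]/Cl`, a chain of four carbons running C8, C1, C4, C6, with double bonds at C8-C1 and C4-C6 and a single bond at C1-C4. The terminal carbon C8 carries a chlorine atom and one hydrogen. The other terminus, C6, is a methylene end with two hydrogens. The inner carbons C1 and C4 carry one hydrogen each. Across C8-C1, the chlorine and C4 are drawn trans. The heterodienophile is `[O:3]=[CH:7]C1CC1`, an aldehyde: C7 bears one hydrogen and a cyclopropyl group, and O3 is bonded to C7 alone.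

The pairing is fixed by the drawn product. The chlorine-bearing C8 bonds to the aldehyde carbon C7, and the methylene end C6 bonds to the oxygen O3. C8-C1 drops to a single bond, C4-C6 drops to a single bond, and C7-O3 drops to a single bond, while C1-C4 rises to a double bond. At the saddle point the reacting atoms form a ring of six atoms, and the transition state is endo.

The product, `Cl[C@H:8]1[CH:1]=[CH:4][CH2:6][O:3][C@H:7]1C1CC1`, contains a new six-membered ring of five carbons and one oxygen. In it, C8 bears the chlorine and C7 the intact cyclopropyl group, and both carbons are drawn as stereocentres.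

Both barriers are electronic energies in the gas phase, counted from the separated molecules, on geometries from B3LYP-D3(BJ)/def2-SVP. 21.9 kcal/mol at B3LYP-D3(BJ)/def2-SVP, 26.4 kcal/mol at B3LYP-D3(BJ)/def2-TZVP: this step's barrier moves by +4.5 kcal/mol between the two. Its class, 638 steps computed alike, has a median of +3.9 kcal/mol for that change, with eight of ten from +3.0 kcal/mol to +4.9 kcal/mol: this step lies inside that span. For a next step of this class computed alike: add the class's median to the barrier at B3LYP-D3(BJ)/def2-SVP and allow for 1.0 kcal/mol: in eight of ten or more of these steps the sum lay that near the barrier at B3LYP-D3(BJ)/def2-TZVP. For this step the sum is 25.8 kcal/mol and the barrier at B3LYP-D3(BJ)/def2-TZVP 26.4 kcal/mol: 0.6 kcal/mol apart, within the allowance; taken as it is, the barrier at B3LYP-D3(BJ)/def2-SVP misses that at B3LYP-D3(BJ)/def2-TZVP by 4.5 kcal/mol; this step is itself among the 638 steps counted.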